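`Cl[C:5](=[CH2:8])[CH2:4][N:7]=[N+:6]=[N-:2]`

Chlorine sits on C5, the middle carbon of the allyl unit. C5 is double-bonded to the methylene C8 and single-bonded to the methylene C4. C4 carries the azide group through N7, with N6 in the middle of the nitrogen chain and N2 at its end. The step as drawn is `Cl[C:5](=[CH2:8])[CH2:4][N:7]=[N+:6]=[N-:2]>>Cl[C:5]([CH2:8][N:2]=[N+:6]=[N-:7])=[CH2:4]`. I read the two sides against each other. N2-C8 forms and N7-C4 breaks. C4-C5 rises to a double bond and C5-C8 drops to a single bond. The chlorine stays on C5.

The step drawn here, read from left to right, is a [3,3]-sigmatropic shift of an allylic azide (Winstein rearrangement). The molecules on the two sides of this step are the same, though atoms have changed places: the step is degenerate.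

The open questions concern the climb. How high is it? And what do I mean by its height: which kind of energy, counted from which minimum? I will fix one definition, then move through the others one at a time.

I need a convention before any energy. Unless something else is named, an energy here is an electronic energy at ωB97M-V/def2-TZVP on geometries from B3LYP-D3(BJ)/def2-SVP in the gas phase and a barrier is counted from the reactant at its lowest located minimum. I start with the bare electronic energy, and the calculation gives a 28.8 kcal/mol barrier in electronic energy above the reactant at its lowest located minimum at ωB97M-V/def2-TZVP//B3LYP-D3(BJ)/def2-SVP in the gas phase.

Zero-point energy comes next, and with it the step has a 27.6 kcal/mol barrier in electronic energy with zero-point energy above the reactant at its lowest located minimum at ωB97M-V/def2-TZVP//B3LYP-D3(BJ)/def2-SVP in the gas phase. Put as a difference, the barrier, counted from the reactant at its lowest located minimum, falls by 1.2 kcal/mol when electronic energy with zero-point energy takes the place of electronic energy at B3LYP-D3(BJ)/def2-SVP in the gas phase.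

Enthalpy is the next kind, and here the step shows a 27.2 kcal/mol barrier in enthalpy above the reactant at its lowest located minimum at ωB97M-V/def2-TZVP//B3LYP-D3(BJ)/def2-SVP in the gas phase. Again as a difference, the barrier, counted from the reactant at its lowest located minimum, falls by 1.6 kcal/mol when enthalpy takes the place of electronic energy at B3LYP-D3(BJ)/def2-SVP in the gas phase.

Now I turn to free energy. Its activation value is the difference in this quantity between the saddle point and the minimum it is counted from. The calculation returns a 28.7 kcal/mol barrier in free energy (harmonic, 1 atm) above the reactant at its lowest located minimum at ωB97M-V/def2-TZVP//B3LYP-D3(BJ)/def2-SVP in the gas phase. As a difference, the barrier, counted from the reactant at its lowest located minimum, moves by 0.1 kcal/mol when free energy (harmonic, 1 atm) takes the place of electronic energy at B3LYP-D3(BJ)/def2-SVP in the gas phase: the two values count as about the same.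

I change the treatment of the low modes, and that leaves me with a 28.2 kcal/mol barrier in free energy (low modes after Grimme, 1 atm) above the reactant at its lowest located minimum at ωB97M-V/def2-TZVP//B3LYP-D3(BJ)/def2-SVP in the gas phase. In terms of the difference, the barrier, counted from the reactant at its lowest located minimum, moves by 0.6 kcal/mol when free energy (low modes after Grimme, 1 atm) takes the place of electronic energy at B3LYP-D3(BJ)/def2-SVP in the gas phase: the two values count as about the same.

The final switch is the standard state. With harmonic modes the step has a 28.7 kcal/mol barrier in free energy (harmonic, 1 M) above the reactant at its lowest located minimum at ωB97M-V/def2-TZVP//B3LYP-D3(BJ)/def2-SVP in the gas phase. With the low modes after Grimme it has a 28.2 kcal/mol barrier in free energy (low modes after Grimme, 1 M) above the reactant at its lowest located minimum at ωB97M-V/def2-TZVP//B3LYP-D3(BJ)/def2-SVP in the gas phase.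

Where does the count begin? This step has a single molecule on each side. So far every count has started from the zero named above. The minimum at the reactant end of the path is a starting point of its own. Counted from there, the step has a 28.4 kcal/mol barrier in electronic energy above the minimum at the reactant end of the path at ωB97M-V/def2-TZVP//B3LYP-D3(BJ)/def2-SVP in the gas phase.

Where does the step lead? The step shows a 0.0 kcal/mol reaction energy in electronic energy between the minima at the two ends of the path at ωB97M-V/def2-TZVP//B3LYP-D3(BJ)/def2-SVP in the gas phase. The step has a 0.0 kcal/mol reaction energy in electronic energy between the minima at the two ends of the path at B3LYP-D3(BJ)/def2-SVP in the gas phase.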